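`c1(C)c(c(=O)on1C([N:7]1[CH2:8][C@H:6]([CH3:1])[CH2:2][C@H:3]([CH3:5])[CH2:4]1)=O)C(C)C`

A: The isoxazolone ring with its methyl and isopropyl groups, the carbonyl linking it to N7, and the methyls C5 and C1 all stay on their atoms on both sides of this step: `c1(C)c(c(=O)on1C([N:7]1[CH2:8][C@H:6]([CH3:1])[CH2:2][C@H:3]([CH3:5])[CH2:4]1)=O)C(C)C`.

B: No bond forms or breaks: this is a piperidine ring moving out of its chair.

A: The moving part is the ring itself, running C4-C3-C2-C6-C8-N7, with N7 bonded back to C4.

B: The origin of both geometries and energies is OrbMol v2, a neural network potential.

A: The chair is the one in which C5 on C3 is equatorial and C1 on C6 is equatorial.

B: From the chair the ring goes over to a boat-like form.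

A: Tell the blind forecast before any result.

B: The forecaster, given only the drawing and the motion, took the starting chair as the comfortable one, with neither methyl crowded, and judged that leaving it relieved nothing and cost energy throughout. It reasoned that N7, sharing its lone pair with the carbonyl on the electron-poor ring nitrogen, sat almost planar and gave the ring an already flattened corner, which eased the torsions there a little. It weighed that against the carbonyl plane staying aligned, which held C4 and C8 in their strain against the carbonyl oxygen and the heterocycle, and it settled on a barrier only slightly different from that of the parent ring. It placed the hard stretch at the passage where several ring torsions eclipsed at once, with C3 and C6 in the portion that had to flatten and each methyl picking up extra gauche contacts. For the end form it thought the methyls could not both stay ideally placed, though a twist avoided a direct meeting between them, and it put that form well above the chair.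

A: What did the calculation give?

B: Gas-phase electronic energy is meant, counted from the first minimum. The path out of the chair crosses a 7.9 kcal/mol barrier. The path was traced from one starting conformer.

A: Where does the step end?

B: Counted from the start, the final form is 4.3 kcal/mol higher. The profile also gives 3.6 kcal/mol for the reverse step.

A: Look at N7, which carries the carbonyl and joins C4 and C8. What do its angles read?

B: The total of the bond angles around N7 reads 359° at the top, against about 360° in the chair and about 360° in the boat-like form.

A: What about the ring as a whole?

B: In the chair the ring's puckering amplitude is 0.55 Å, at the top 0.60 Å, in the boat-like form 0.75 Å.

A: The potential imitates ωB97M-V in def2-TZVPD.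

B: This path stops at the boat-like form. The opposite chair lies beyond this step and was left out.

A: How did the forecast fare?

B: For the barrier the guess was 10.5 kcal/mol, 2.6 kcal/mol too high. On end minus start the forecaster named 5.8 kcal/mol, which is 1.5 kcal/mol too high.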